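The bonds to be made in `O=[C:5]=[C:6](F)F.CC[C:1]#[C:2]CC#N>>CC[C:1]1=[C:2](CC#N)[C:6](F)(F)[C:5]1=O` are C6-C2 and C5-C1. Nothing has to break outright: C6-C5 drops to a single bond, and C1-C2 passes from the triple bond of the drawing to the double bond of the ring. As drawn, from left to right, this step is a [2+2] cycloaddition of a ketene with an alkyne to a cyclobutenone. Partner A is `O=[C:5]=[C:6](F)F`, which bears C5 and C6, and partner B is `CC[C:1]#[C:2]CC#N`, which bears C1 and C2. In the drawing, C6 carries two fluorine atoms and C5 the oxygen atom, while C1 carries an ethyl group and C2 a methylene group that bears the cyano group. Each end of one partner is paired with an end of the other, and several matters stay open. Do the two new bonds grow in one event, or does one of them change before the other? Which of them has come further at the saddle point, and which partner gives up electrons on the way there? How high is the barrier, and where does the step end?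

The optimised saddle point has a single imaginary frequency of 295i cm-1, and it shows C6-C2 at 2.73 Å and C5-C1 at 1.90 Å at the transition state. The finished ring has a C6-C2 distance of 1.51 Å at the product end of the path and a C5-C1 distance of 1.50 Å. The next measure is the bond order. Charges are IAO charges and bond orders are Wiberg bond orders in the IAO basis, at B3LYP-D3(BJ)/def2-SVP. The bond order of C6-C2 at the transition state, 0.09, is smaller than that of C5-C1, 0.39. In terms of progress, C5-C1 stands at 39% of its change in bond order at the transition state, and C6-C2 stands at 10% of its change in bond order. The multiple bonds of the partners stand at a bond order of 1.46 for C6-C5 and a bond order of 2.37 for C1-C2. What moves in the imaginary mode? C5-C1 makes up 95% of the stretching of the two forming bonds in the imaginary mode. And along the whole path? Along the path C5-C1 changes before C6-C2, and along the path the bonds change in one stage. Where between reactants and product does the saddle point lie? The transition state is early, and on average the two forming bonds stand at 24% of their change in bond order at the transition state.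

Which partner gives up electrons? Partner B has given up 0.23 e of charge at the transition state. Among the frontier orbitals, the gap from the HOMO of partner B to the LUMO of partner A at B3LYP-D3(BJ)/def2-SVP, 4.7 eV, is smaller than the gap from the HOMO of partner A to the LUMO of partner B at B3LYP-D3(BJ)/def2-SVP, 6.9 eV.

Now the height of the barrier. Unless something else is named, barriers are counted from the separated molecules and given in electronic energy, in the gas phase, at ωB97M-V/def2-TZVP//B3LYP-D3(BJ)/def2-SVP. The calculation gives an 8.3 kcal/mol barrier above the separated molecules, in electronic energy at ωB97M-V/def2-TZVP//B3LYP-D3(BJ)/def2-SVP in the gas phase. The step ends with a reaction energy of -75.6 kcal/mol between the separate, relaxed molecules of the two sides, in electronic energy at ωB97M-V/def2-TZVP//B3LYP-D3(BJ)/def2-SVP in the gas phase.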